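`C#C/[CH:9]=[CH:4]/[CH:1]=[CH:2]\[CH:3]=[CH2:5]`

I begin with the bonds. C9-C5 forms. That is the one new bond, and no bond breaks outright. C9-C4 drops to a single bond. C1-C2 drops to a single bond. C3-C5 drops to a single bond. C4-C1 rises to a double bond. C2-C3 rises to a double bond. The ethynyl group on C9 keeps its triple bond and stays outside the change.

I check this against the drawn structures. The reactant is `C#C/[CH:9]=[CH:4]/[CH:1]=[CH:2]\[CH:3]=[CH2:5]`, an open chain that runs from C9 through C4, C1, C2 and C3 to the methylene end C5. The product is `C#C[C@H:9]1[CH:4]=[CH:1][CH:2]=[CH:3][CH2:5]1`. C9 is now joined to C5, so a six-membered ring has closed, with two double bonds left in it. C9 carries four different neighbours in the product, so it is a stereocentre. Good. The step is clear.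

Now the energy. The saddle point and the minima on both sides were optimised once, at B3LYP-D3(BJ)/def2-SVP; every other level is a single point on those geometries. How high is the barrier? What does a change of level do to it? I fix the convention and then go on: the level is B3LYP-D3(BJ)/def2-SVP in the gas phase and the energies are given in electronic energy, unless something else is named; a barrier is counted from the reactant at its lowest located minimum.

Shifts come ahead of the totals. I keep the same name and take off the dispersion term: in electronic energy in the gas phase, the change from B3LYP-D3(BJ)/def2-SVP to B3LYP/def2-SVP//B3LYP-D3(BJ)/def2-SVP raises the barrier, counted from the reactant at its lowest located minimum, by 2.6 kcal/mol. Next I go to the second name on the same basis set: in electronic energy in the gas phase, the change from B3LYP-D3(BJ)/def2-SVP to PBE0-D3(BJ)/def2-SVP//B3LYP-D3(BJ)/def2-SVP lowers the barrier, counted from the reactant at its lowest located minimum, by 1.4 kcal/mol. Then the third name, with the other basis set: in electronic energy in the gas phase, the change from B3LYP-D3(BJ)/def2-SVP to ωB97X-D/def2-TZVP//B3LYP-D3(BJ)/def2-SVP raises the barrier, counted from the reactant at its lowest located minimum, by 1.9 kcal/mol.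

Now the barriers themselves, in that order. At the geometry's own level the ring closure has a barrier in electronic energy above the reactant at its lowest located minimum at B3LYP-D3(BJ)/def2-SVP in the gas phase that comes to 29.4 kcal/mol. The single point that comes next yields a barrier in electronic energy above the reactant at its lowest located minimum at B3LYP/def2-SVP//B3LYP-D3(BJ)/def2-SVP in the gas phase that comes to 32.1 kcal/mol. After it I note a barrier in electronic energy above the reactant at its lowest located minimum at PBE0-D3(BJ)/def2-SVP//B3LYP-D3(BJ)/def2-SVP in the gas phase that comes to 28.1 kcal/mol. The list of barriers ends with a barrier in electronic energy above the reactant at its lowest located minimum at ωB97X-D/def2-TZVP//B3LYP-D3(BJ)/def2-SVP in the gas phase that comes to 31.4 kcal/mol.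

What about the two sides of the step? I take the reaction energies apart from the barriers, same order of levels. For the closure the calculation finds a reaction energy in electronic energy between the separate, relaxed molecules of the two sides at B3LYP-D3(BJ)/def2-SVP in the gas phase that comes to -9.3 kcal/mol. Then there is a reaction energy in electronic energy between the separate, relaxed molecules of the two sides at B3LYP/def2-SVP//B3LYP-D3(BJ)/def2-SVP in the gas phase that comes to -6.8 kcal/mol. The third entry is a reaction energy in electronic energy between the separate, relaxed molecules of the two sides at PBE0-D3(BJ)/def2-SVP//B3LYP-D3(BJ)/def2-SVP in the gas phase that comes to -15.0 kcal/mol. The fourth is a reaction energy in electronic energy between the separate, relaxed molecules of the two sides at ωB97X-D/def2-TZVP//B3LYP-D3(BJ)/def2-SVP in the gas phase that comes to -13.6 kcal/mol.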